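`O=[N+]([O-])c1cc[c:8](-[c:7]2[n:3][o:4][c:2](=O)[o:6]2)cn1`

Start with the bonds to make and break, C8-N3, C8-C7, N3-O4 and C2-O6, in the reaction as drawn: `O=[N+]([O-])c1cc[c:8](-[c:7]2[n:3][o:4][c:2](=O)[o:6]2)cn1>>O=[C:2]=[O:4].O=[N+]([O-])c1cc[c:8]([N:3]=[C:7]=[O:6])cn1`. As drawn, from left to right, this step is a loss of carbon dioxide from a dioxazolone to an isocyanate (the Lossen type).

The reactant joins a six-membered pyridine ring to a five-membered ring that contains two carbons, two oxygens and one nitrogen. The pyridine ring carries a nitro group, drawn with a positive nitrogen and a negative oxygen, on the carbon next to its ring nitrogen. C8 is the pyridine carbon para to that nitro-bearing carbon, and its two ring neighbours each carry a hydrogen; one of those neighbours is bonded to the ring nitrogen. C8 is bonded to C7, a carbon of the five-membered ring whose ring neighbours are N3 and O6. Going on around that ring, N3 is bonded to O4, O4 to C2, and C2 to O6. C2 also carries a carbonyl oxygen outside the ring, an atom without a label. None of the labelled atoms carries a hydrogen.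

On the product side, C8-N3 forms, and C8 passes from C7 to N3. C8-C7 breaks. N3-O4 breaks and C2-O6 breaks, and these two losses split the five-membered ring into two fragments. C7-O6 rises to a double bond, and O4-C2 rises to a double bond. The fragment of C2 and O4, with the carbonyl oxygen still on C2, is the product carbon dioxide. The fragment of N3, C7 and O6 is the isocyanate group of the other product, a pyridine that bears this group through N3 at C8.

Electronic energies in the gas phase are used throughout; the two levels differ in how the energy is computed, not in the structures: the geometries are those of B3LYP-D3(BJ)/def2-SVP; a reaction energy is the difference between the separate, relaxed molecules of the two sides. The reaction energy of this step is -47.6 kcal/mol at B3LYP/def2-SVP, -44.2 kcal/mol at B3LYP-D3(BJ)/def2-SVP; that is a shift of +3.4 kcal/mol. Within the class, over 256 counted steps, the shift has its median at +3.5 kcal/mol; +3.2 kcal/mol to +4.2 kcal/mol holds eight of ten; this step is among those counted and lies inside that span. On a further step of the class, add 3.5 kcal/mol to its reaction energy at B3LYP/def2-SVP to estimate the one at B3LYP-D3(BJ)/def2-SVP; 0.7 kcal/mol is the margin (how far that span reaches from its median); the margin tells how well the one level can stand in for the other in this class, not how accurate either is. Worked on this step, -47.6 kcal/mol plus 3.5 kcal/mol makes -44.1 kcal/mol; the value computed at B3LYP-D3(BJ)/def2-SVP is -44.2 kcal/mol, a gap of 0.1 kcal/mol, inside the margin.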